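Here is the first reaction, `N[C:3](=[C:14](N)[NH:10]O)[NH2:4]>>[H][H].[H]/[N:4]=[C:3](N)/[C:14](N)=[N:10]/O`, and here is the second reaction, `C[C:8]1(C)[C:1](=O)[CH2:6][CH2:13]1>>C[C:8](C)=[CH2:13].O=[C:1]=[CH2:6]`. Between the loss of hydrogen gas from an amino-laden hydroxylamine and the splitting of a four-membered ring ketone into two molecules, which barrier stands higher, and by how much does the gap between them change on the way from electronic energy to free energy?

I make molecules for a living, and I start with a drawing the way I start with any new bottle: group by group. The starting material of the first reaction is `N[C:3](=[C:14](N)[NH:10]O)[NH2:4]`. Its core is a double bond between C3 and C14, and those are the only two carbons in the molecule. Four nitrogens hang on that core. C3 carries a plain amino group and the amino group at N4. C14 carries a plain amino group and N10, and N10 carries a hydroxyl group, which makes this nitrogen the hydroxylamine end of the molecule. H10 sits on N10 and H4 sits on N4, with a second hydrogen on N4 that stays put.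

Now for what changes. H10-H4 forms, and that new bond is the hydrogen molecule that comes off. N10-H10 breaks and N4-H4 breaks. Inside the chain of four heavy atoms, the bonds trade places: N10-C14 rises to a double bond, C14-C3 drops to a single bond, and C3-N4 rises to a double bond. The reacting atoms form a ring of six atoms at the transition state: H10, N10, C14, C3, N4 and H4 in turn.

The products are `[H][H]`, plain hydrogen gas, and `[H]/[N:4]=[C:3](N)/[C:14](N)=[N:10]/O`. In that second product C14 bears its amino group and a double bond to N10, an amidoxime, and C3 bears its amino group and a double bond to N4, an amidine. The single link between C3 and C14 joins the two. As drawn, the hydroxyl group on N10 and the two plain amino groups come through untouched. The molecule has lost two hydrogens and kept every heavy atom.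

The starting material of the second reaction is `C[C:8]1(C)[C:1](=O)[CH2:6][CH2:13]1`. It is a ketone in a four-membered ring, and all four ring atoms are carbon: C1, C6, C13 and C8 in turn. C1 is the ketone carbon. C6 and C13 are methylene groups. C8 carries two methyl groups and links C13 back to C1. The one heteroatom in the molecule is the ketone oxygen.

The ring comes apart along two opposite sides. C8-C1 breaks and C13-C6 breaks. The two ring bonds that remain change as well: C8-C13 rises to a double bond and C6-C1 rises to a double bond. The reacting atoms form a ring of four atoms at the transition state, and they are the same four carbons. The products are `C[C:8](C)=[CH2:13]` and `O=[C:1]=[CH2:6]`. The one is isobutene, with its two methyl groups on C8 and a methylene end at C13. The other is ketene, in which C1 keeps its oxygen and takes on a double bond to C6. No pair of atoms that started apart ends up bonded. Every hydrogen stays on the carbon that held it at the start.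

Put the two drawings next to each other and a few things line up. Each starts from one molecule and ends with two. Each has a closed loop of reacting atoms at its transition state, though the loops differ in size and in what they hold. Each turns single bonds into double bonds along its reacting atoms. The differences are plain to see. The first starting material is an open chain of nitrogens and carbons with an oxygen at one end; the second is a carbon ring with an oxygen on it. The bonds that break in the first reaction both run from nitrogen to hydrogen, and the bonds that break in the second reaction both run between carbons. One new bond appears in the first reaction, between two hydrogens; the second reaction makes its products with no new link between separated atoms. Counting off the drawings, the first starting material has eight bonds to hydrogen and the second has ten.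

Set side by side, in the first reaction a hydrogen is among the atoms whose bonds form or break, in the second reaction none is; both start from one molecule and end as more than one; the two are paired because their electronic barriers lie within 5.0 kcal/mol, their heavy atoms within three, they share no molecule and are not of one class. The hydrogens that leave sit at the two ends of the nitrogen-carbon-carbon-nitrogen chain of the first reaction, and the bonds that part in the second reaction are ring bonds between carbons.

The level is ωB97M-V/def2-TZVP on geometries from B3LYP-D3(BJ)/def2-SVP in the gas phase throughout; each barrier is counted from the minimum at the reactant end of the path. A frequency calculation at B3LYP-D3(BJ)/def2-SVP gives the zero-point and thermal terms; the temperature is 298.15 K. The barrier of the first reaction, kind by kind, in kcal/mol: 62.1 (electronic energy), 55.8 (with zero-point energy), 55.3 (enthalpy), 56.2 (free energy, harmonic, 1 atm), 56.3 (free energy, low modes after Grimme, 1 M). From electronic energy to free energy, the second reaction's barrier in kcal/mol reads 57.1 (electronic energy), 54.7 (zero-point energy added), 54.8 (enthalpy), 55.1 (free energy, harmonic, 1 atm), 54.8 (free energy, low modes after Grimme, 1 M). From 1 atm to 1 M neither free-energy barrier moves: in each reaction one species becomes one saddle point. Apart from the standard state, the last step moves the first reaction's barrier by +0.1 and the second's by -0.3 kcal/mol: the low modes' treatment after Grimme.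

In electronic energy the first reaction's barrier is the higher by 5.0 kcal/mol, in free energy (low modes after Grimme, 1 M) by 1.5 kcal/mol: the gap has shrunk by 3.5 kcal/mol. Step by step, the first reaction's barrier less the second's changes by -3.9 with zero-point energy, by -0.6 on the way to enthalpy, by +0.6 on the way to free energy and by +0.4 kcal/mol in the last step: together -3.5 kcal/mol, from +5.0 kcal/mol in electronic energy to +1.5 kcal/mol in free energy (low modes after Grimme, 1 M); a plus raises the first reaction's barrier against the second's. Of the four steps zero-point energy moves the gap most; in 81 of every 100 pairs of this kind (a hydrogen at the changing bonds in one reaction alone; both from one molecule to more than one) drawn as this one is, computed alike, in which one step leads at all, the same step leads; zero-point energy and the step to free energy pull against each other. Zero-point energy shifts the first reaction's barrier by -6.3 and the second reaction's by -2.4 kcal/mol; 3.9 kcal/mol lies between the two steps, and the lower one is the first reaction's.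

N4-H4 is a bond of the labelled amino group on C3, at one end of the chain of reacting atoms. In the calculation, above 2,500 cm-1 the first reaction has eight modes in the reactant and six at the saddle point, the second ten and ten; in both the first count equals the number of bonds to hydrogen atoms; the first reaction has two such modes fewer at its saddle point and two bonds to hydrogen that break, N10-H10 and N4-H4; the second reaction has none fewer and none that breaks. Sorted into stretches of bonds to hydrogen and everything else, of the two zero-point steps the modes above 2,500 cm-1 give -10.1 in the first reaction and +0.8 kcal/mol in the second, 10.9 kcal/mol apart, the lower in the first reaction; all other modes together give +3.8 in the first and -3.2 kcal/mol in the second. For the hydroxylamine and the ring ketone, as in 82 of 100 pairs of this kind, the reaction with a hydrogen among the atoms whose bonds form or break has the lower zero-point step; this share is counted over all pairs of the kind, and asks only which zero-point step is the lower. The modes above 2,500 cm-1 are the stretches of the bonds to hydrogen; in the first reaction the two bonds to hydrogen that break have no such stretch at the saddle point, and these stretches' zero-point energy comes off the barrier; all other modes together take back 7.0 kcal/mol of the 10.9 kcal/mol that the modes above 2,500 cm-1 put between the two zero-point steps.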